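A: How far can the median of a class stand in for one of its members? I want to try that on `C[CH2:4][N:6]1C[C@H:3]1C`.

B: Start with the drawing. What is in it?

A: A three-membered ring of N6, C3 and a methylene carbon. C3 carries a methyl group and H3. N6 carries an ethyl group, and C4 is the carbon of that ethyl group bonded to N6; H4 sits on C4.

B: And on the other side?

A: `C[CH-:4][N+:6]1=[C:3](C)C1` and `[H][H]`. C4-H4 breaks, C3-H3 breaks, and H4-H3 forms. The ring product is drawn with a negative formal charge on C4, a positive one on N6, and a double bond from N6 to C3. The ring itself stays closed.

B: The labelled form, so that I can follow the atoms?

A: `C[CH2:4][N:6]1C[C@H:3]1C>>C[CH-:4][N+:6]1=[C:3](C)C1.[H][H]`.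

B: Now the comparison set.

A: I take its definition and its count as they stand. What do the members share?

The class is defined by the bonds that form, break and change their bond order (H4-H3 forms, C4-H4 and C3-H3 break, and C4-N6 changes its bond order), by one reactant molecule and by the data set of Grambow, Pattanaik and Green, computed anew at B3LYP-D3(BJ)/def2-SVP; nothing else is shared by rule.

The numbers of the class are counted over 35 of the reactions of this class from the data set of Grambow, Pattanaik and Green that we have computed anew, each with a path of our own that joins its two ends.

B: Before you quote an energy, state the convention.

A: Throughout, barriers are counted from the minimum at the reactant end of the path; unless something else is named they are given in electronic energy, in the gas phase, at ωB97M-V/def2-TZVP//B3LYP-D3(BJ)/def2-SVP.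

B: Then where does the anchor lie?

A: The count over those reactions gives a median barrier of the class of 89.1 kcal/mol in electronic energy above the minimum at the reactant end of the path. Toward the bottom of the spread stands a 10th-percentile barrier of the class of 78.1 kcal/mol.

B: A median that includes the case tells me nothing about the case. Was it taken out?

A: For this reaction, the class card's estimate of 89.1 kcal/mol for the barrier in electronic energy above the minimum at the reactant end of the path at ωB97M-V/def2-TZVP//B3LYP-D3(BJ)/def2-SVP in the gas phase, made without this reaction, came out exactly right.

B: How does that procedure do across the set?

A: The same test across the set yields a mean absolute error of 5.1 kcal/mol for the card's own estimate of the barrier in electronic energy (the median of the other members), each member left out in turn.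

B: Now the reaction's own energies.

A: Its own path has a barrier of 89.1 kcal/mol in electronic energy above the minimum at the reactant end of the path at ωB97M-V/def2-TZVP//B3LYP-D3(BJ)/def2-SVP in the gas phase. From end to end the calculation finds a reaction energy of 77.4 kcal/mol in electronic energy between the minima at the two ends of the path at ωB97M-V/def2-TZVP//B3LYP-D3(BJ)/def2-SVP in the gas phase.

B: Where on the path does the saddle point sit?

A: A word on the measure: bond orders are Wiberg bond orders in the IAO basis, at B3LYP-D3(BJ)/def2-SVP. By that measure, this is a late transition state.

B: Do the two breaking bonds keep pace?

A: C4-H4 and C3-H3 are about equally far along at the transition state. Likewise, C3-H3 and H4-H3 are about equally far along at the transition state.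

B: Then the lengths. What does the set offer for the three bonds?

A: For the bond at C3 there is a median C3-H3 length of 1.72 Å at the transition states of the class, with a 10th-percentile C3-H3 length of 1.67 Å. The upper marks for the other two bonds are a 90th-percentile H4-H3 length of 0.93 Å and a 90th-percentile C4-H4 length of 2.01 Å.

B: And the estimates for this case, bond by bond, against its own saddle point?

A: The optimised saddle point has lengths of 0.89 Å for H4-H3 and 1.98 Å for C4-H4 and 1.72 Å for C3-H3 at the transition state. For the new bond, the class card's estimate of 0.90 Å for H4-H3 at the transition state, made without this reaction, came out 0.01 Å too long. On the ethyl side, the class card's estimate of 1.88 Å for C4-H4 at the transition state, made without this reaction, came out 0.10 Å too short. At the ring carbon, the class card's estimate of 1.72 Å for C3-H3 at the transition state, made without this reaction, came out exactly right.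

B: Which of the two breaking bonds is stretched further in ångström?

A: C4-H4 at the transition state, 1.98 Å, is longer than C3-H3, 1.72 Å.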